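`C[C:1]#[N+:2][O-:5].CN(C)/[CH:7]=[CH:8]/C=O`

How far along its path does the saddle point of this step lie, and does the step go with its class?

The ring of atoms in which the bonds change holds five atoms at the saddle point, C1, N2, O5, C7 and C8, and the reaction as drawn carries their labels: `C[C:1]#[N+:2][O-:5].CN(C)/[CH:7]=[CH:8]/C=O>>CN(C)[C@@H:7]1[O:5][N:2]=[C:1](C)[C@H:8]1C=O`. As drawn, from left to right, this step is a 1,3-dipolar cycloaddition of a nitrile oxide to an alkene.

Let us take the partners one at a time. The nitrile oxide is `C[C:1]#[N+:2][O-:5]`. Its chain of three reacting atoms runs C1, N2, O5. C1 carries a methyl group and is joined to N2 by a triple bond as drawn. N2 bears a formal positive charge, and O5, joined to N2 by a single bond, bears a formal negative charge.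

The alkene is `CN(C)/[CH:7]=[CH:8]/C=O`. Its double bond joins C7 and C8, and each of these two carbons carries one hydrogen. C7 also carries a dimethylamino group, attached through its nitrogen. C8 also carries a formyl group, attached through its carbonyl carbon. The two alkene carbons therefore bear different groups.

Now follow the labels across the arrow to the product, `CN(C)[C@@H:7]1[O:5][N:2]=[C:1](C)[C@H:8]1C=O`. Two bonds form. C1-C8 forms between the methyl-bearing carbon of the nitrile oxide and the formyl-bearing carbon of the alkene. O5-C7 forms between the oxygen of the nitrile oxide and the carbon that bears the dimethylamino group. No bond breaks as drawn, and every atom of both partners ends up in the one product. C8-C7 drops to a single bond. C1-N2, a triple bond on the left, stands as a double bond on the right. N2-O5 is drawn single on both sides, and the formal charges on N2 and O5 are gone from the drawing.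

The product holds a five-membered ring that runs C1, N2, O5, C7, C8 and back to C1. In that ring, C1 carries the methyl group, C7 the dimethylamino group and a hydrogen, and C8 the formyl group and a hydrogen. C7 and C8 are drawn as stereocentres. These are the structures that the path from the saddle point down to both ends connects.

How far a bond has come means the share that it has made of its change in Wiberg bond order between the path's two ends; energies are electronic, at B3LYP-D3(BJ)/def2-SVP, in the gas phase, counted from the complex of the two partners. The barrier comes to 17.5 kcal/mol, the reaction energy to -17.6 kcal/mol. The saddle point in numbers: C1-C8 2.12 Å (bond order 0.34) and O5-C7 2.39 Å (bond order 0.18). On the mean the two forming bonds have come 28% of their way at the saddle point; the 1,461 steps of its class computed alike show a median of 26%, eight of ten between 21% and 31%: this step lies inside that span. Up to a reaction energy of -34.6 kcal/mol, their median, these steps make up the more downhill half, with saddle points at a median of 24%; the other half at 29%: in this class the bonds have come less far at the saddle points of the more downhill steps; this step is of the less downhill half. Over 87 classes computed alike the classes' saddle points lie at a median of 27% in the most downhill third of the classes, by their median reaction energies (-107.9 kcal/mol to -31.5 kcal/mol), of 39% in the middle third and of 51% in the third at the uphill end (-9.5 kcal/mol to +39.7 kcal/mol); this step's class, at -34.6 kcal/mol, stands in the first third; for related steps textbooks know this direction, the more downhill the earlier the saddle point, as the Hammond postulate. In this step's class the bonds have come within 5 points of the class's median in eight of ten or more of the steps: so much to allow for on a next step of the class; less far the more downhill that next step is. For steps of this kind the more reliable ωB97M-V/def2-TZVP puts the reaction energy about 10 kcal/mol lower than B3LYP-D3(BJ)/def2-SVP does, which would make it about -28 kcal/mol for this step. At ωB97M-V/def2-TZVP the median reaction energy for this step's class would be about -45 kcal/mol in place of -34.6 kcal/mol.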